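In the step `CC(=O)C[N+:3]([B-:7](F)(F)[CH2:5][CH:1]=[CH2:4])=[CH2:9]>>CC(=O)C[N:3]([B:7](F)F)[CH2:9][CH2:4][CH:1]=[CH2:5]`, boron B7 of the reactant carries two fluorines and an allyl chain, and nitrogen N3 next to it carries an acetyl-substituted methylene group. The step drawn here, read from left to right, is a transfer of the allyl group from boron to the imine carbon within the adduct of an allylborane with an imine, over a ring of six, giving an aminoborane. The reactant is a neutral molecule with two formal charges: a positive one on N3 and a negative one on B7. N3 is doubly bonded to C9, a terminal methylene carbon with two hydrogens and no other substituent. The allyl chain runs from C5, the methylene carbon attached to B7, through C1, which bears one hydrogen, to C4, the terminal methylene carbon of its double bond. The new bond C4-C9 forms between the alkene end and the imine carbon, and C5-B7 breaks. C4-C1 drops to a single bond, C1-C5 rises to a double bond, and N3-C9 drops to a single bond. The product is a neutral aminoborane whose boron B7 carries the two fluorines, with no formal charge on N3 or B7. The four carbons C9, C4, C1 and C5 form a butenyl chain on N3, ending at C5. No structure was relaxed in a solvent model: each such model acts on the gas-phase geometries as they are; the barriers told here are electronic energies, all at B3LYP-D3(BJ)/def2-SVP; a barrier is counted from the reactant at its lowest located minimum. The transition state computed for this step is a boat; the chair lies lower in energy. In the gas phase this step's barrier is 12.6 kcal/mol; in a conductor-like polarizable continuum model of toluene it is 13.8 kcal/mol: the change of medium shifts the barrier by +1.2 kcal/mol. Looking at all 81 counted steps of this class, this change of medium moves the barrier by +1.2 kcal/mol in the median; +0.5 kcal/mol to +1.8 kcal/mol covers eight of ten steps; this step is one of the counted; it lies within that span. When a further step of the class is taken up, add 1.2 kcal/mol to its barrier in the gas phase to estimate the one in the conductor-like model of toluene, the margin being 0.7 kcal/mol, the span's greatest distance from the median; no error of a continuum model is in that margin, only the spread of the shift; with 0.7 kcal/mol of margin on 1.2 kcal/mol, eight cases of ten share the sign of the shift, while its size runs from +0.5 kcal/mol to +1.8 kcal/mol. Put to this step, the rule gives 12.6 kcal/mol plus 1.2 kcal/mol, or 13.8 kcal/mol: to the tenth the barrier computed in the conductor-like model of toluene; without the 1.2 kcal/mol of the rule the gap is 1.2 kcal/mol.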